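`COC(=O)[C:3](C(C)=O)=[N+:7]=[N-:8].c1coc([C:9]#[CH:5])c1`

Start with what you can see on the drawing. The diazo carbon C3 carries an ester group and an acetyl group, and N7 and N8 run off it. The alkyne has a furan ring on C9 and a single hydrogen on C5. Here is the step as drawn: `COC(=O)[C:3](C(C)=O)=[N+:7]=[N-:8].c1coc([C:9]#[CH:5])c1>>COC(=O)[C@:3]1(C(C)=O)[N:7]=[N:8][C:9](c2ccco2)=[CH:5]1`. The step drawn here, read from left to right, is a 1,3-dipolar cycloaddition of a diazo compound to an alkyne.

Which bonds must form? C3-C5 forms and N8-C9 forms, and the reacting atoms make a ring of five atoms at the transition state.

What would you expect from these structures? One would expect the two carbonyl groups to stabilise the diazo unit by delocalisation. The forecaster reasoned that part of this stabilisation would be surrendered on the way to the transition state. It thought that this surrender should raise the barrier.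

How high is the climb, then? What follows is electronic energy at ωB97M-V/def2-TZVP on geometries from B3LYP-D3(BJ)/def2-SVP in the gas phase, with each barrier counted from the separated molecules, wherever nothing else is named. The calculation finds a 23.3 kcal/mol barrier at ωB97M-V/def2-TZVP//B3LYP-D3(BJ)/def2-SVP in the gas phase, in electronic energy, above the separated molecules. The blind forecast of 20.0 kcal/mol for the barrier in electronic energy above the separated molecules at ωB97M-V/def2-TZVP//B3LYP-D3(BJ)/def2-SVP in the gas phase lies 3.3 kcal/mol under the calculated value.

Now change the kind of energy, one term at a time. Zero-point energy is the vibrational energy that a molecule keeps even in its lowest state. With that term in place you reach a 23.8 kcal/mol barrier at ωB97M-V/def2-TZVP//B3LYP-D3(BJ)/def2-SVP in the gas phase, in electronic energy with zero-point energy, above the separated molecules. Enthalpy comes next, at a 23.6 kcal/mol barrier at ωB97M-V/def2-TZVP//B3LYP-D3(BJ)/def2-SVP in the gas phase, in enthalpy, above the separated molecules. Free energy brings a 36.2 kcal/mol barrier at ωB97M-V/def2-TZVP//B3LYP-D3(BJ)/def2-SVP in the gas phase, in free energy (harmonic, 1 atm), above the separated molecules. The treatment of the low modes after Grimme gives a 37.6 kcal/mol barrier at ωB97M-V/def2-TZVP//B3LYP-D3(BJ)/def2-SVP in the gas phase, in free energy (low modes after Grimme, 1 atm), above the separated molecules. The standard state is the final switch, with a 34.3 kcal/mol barrier at ωB97M-V/def2-TZVP//B3LYP-D3(BJ)/def2-SVP in the gas phase, in free energy (harmonic, 1 M), above the separated molecules and a 35.7 kcal/mol barrier at ωB97M-V/def2-TZVP//B3LYP-D3(BJ)/def2-SVP in the gas phase, in free energy (low modes after Grimme, 1 M), above the separated molecules.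

What happens if you keep the structures and change the level? One set of structures, the saddle point and the minima on both sides as optimised at B3LYP-D3(BJ)/def2-SVP, gives a barrier in electronic energy above the separated molecules in the gas phase of 18.4 kcal/mol at B3LYP-D3(BJ)/def2-SVP, 16.8 kcal/mol at B3LYP-D3(BJ)/6-31G(d), 21.9 kcal/mol at B3LYP-D3(BJ)/def2-TZVP, 21.4 kcal/mol at M06-2X/6-31G(d) and 23.3 kcal/mol at ωB97M-V/def2-TZVP. How far does each one move? With B3LYP-D3(BJ)/def2-SVP as the reference, B3LYP-D3(BJ)/6-31G(d)//B3LYP-D3(BJ)/def2-SVP gives a barrier, counted from the separated molecules, that is 1.6 kcal/mol lower, in electronic energy in the gas phase. Next, with B3LYP-D3(BJ)/def2-SVP as the reference, B3LYP-D3(BJ)/def2-TZVP//B3LYP-D3(BJ)/def2-SVP gives a barrier, counted from the separated molecules, that is 3.5 kcal/mol higher, in electronic energy in the gas phase. Then, with B3LYP-D3(BJ)/def2-SVP as the reference, M06-2X/6-31G(d)//B3LYP-D3(BJ)/def2-SVP gives a barrier, counted from the separated molecules, that is 3.0 kcal/mol higher, in electronic energy in the gas phase.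

Where does the step lead? The forecaster expected an exothermic step. It reasoned that two pi bonds would be traded for two sigma bonds. It also reasoned that the high-energy diazo unit would be consumed. The forecaster judged that the new ring and the quaternary centre at C3 would temper that gain.

The path ends with a -39.8 kcal/mol reaction energy at ωB97M-V/def2-TZVP//B3LYP-D3(BJ)/def2-SVP in the gas phase, in electronic energy, between the minima at the two ends of the path. The geometry's own level gives a -35.9 kcal/mol reaction energy at B3LYP-D3(BJ)/def2-SVP in the gas phase, in electronic energy, between the minima at the two ends of the path. The separated molecules show a -41.9 kcal/mol reaction energy at ωB97M-V/def2-TZVP//B3LYP-D3(BJ)/def2-SVP in the gas phase, in electronic energy, between the separate, relaxed molecules of the two sides. The blind forecast of -36.0 kcal/mol for the reaction energy in electronic energy between the separate, relaxed molecules of the two sides at ωB97M-V/def2-TZVP//B3LYP-D3(BJ)/def2-SVP in the gas phase lies 5.9 kcal/mol over the calculated value.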